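How high is the barrier for this step, and which of the numbers people quote counts as the barrier?

Let us begin with the drawing: `CC[C:2](=O)[N:3](C)/[CH:9]=[N:1]/c1cc(F)cc(F)c1>>CC[C:2](=O)[N:1](c1cc(F)cc(F)c1)/[CH:9]=[N:3]/C`. On the left, C2, the carbonyl carbon of a propanoyl group, sits on N3, and N3 also bears a methyl group. C9 links N3 to N1, and N1 bears a difluorophenyl ring. On the right, C2 sits on N1 beside that ring, while N3 keeps its methyl group and its link to C9. C2-N1 forms, C2-N3 breaks, N3-C9 rises to a double bond and C9-N1 drops to a single bond.

The step drawn here, read from left to right, is a 1,3-shift of an acyl group between the two nitrogens of an amidine.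

The forecaster pictured N1 reaching C2 at a poor angle, with both nitrogens partly bonded to C2 at once. It reasoned that the amide would be disrupted as C2 pyramidalised. The forecaster argued that the difluorophenyl ring would make N1 a weaker nucleophile, and that this would raise the barrier. For the two ends of the step, the forecaster expected the product to lie above the reactant. It reasoned that the aryl ring on the amide nitrogen would compete for that nitrogen's lone pair, and that the imine would lose its conjugation with the ring.

Before any energy, we need a convention: unless something else is named, an energy here is an electronic energy at ωB97M-V/def2-TZVP on geometries from B3LYP-D3(BJ)/def2-SVP in the gas phase and a barrier is counted from the reactant at its lowest located minimum. On those terms, the step has a barrier that comes to 39.9 kcal/mol above the reactant at its lowest located minimum, in electronic energy at ωB97M-V/def2-TZVP//B3LYP-D3(BJ)/def2-SVP in the gas phase. The blind forecast of 31.0 kcal/mol for the barrier in electronic energy above the reactant at its lowest located minimum at ωB97M-V/def2-TZVP//B3LYP-D3(BJ)/def2-SVP in the gas phase came out 8.9 kcal/mol too low.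

Now take the kinds of energy one at a time. With zero-point energy included, the step shows a barrier that comes to 38.0 kcal/mol above the reactant at its lowest located minimum, in electronic energy with zero-point energy at ωB97M-V/def2-TZVP//B3LYP-D3(BJ)/def2-SVP in the gas phase. Enthalpy gives a barrier that comes to 38.0 kcal/mol above the reactant at its lowest located minimum, in enthalpy at ωB97M-V/def2-TZVP//B3LYP-D3(BJ)/def2-SVP in the gas phase.

The free energy of activation is the free-energy gap between the saddle point and the reactant minimum, the quantity that enters the rate constant of transition state theory.

Its first form is a barrier that comes to 38.1 kcal/mol above the reactant at its lowest located minimum, in free energy (harmonic, 1 atm) at ωB97M-V/def2-TZVP//B3LYP-D3(BJ)/def2-SVP in the gas phase. Treating the low modes differently gives a barrier that comes to 38.1 kcal/mol above the reactant at its lowest located minimum, in free energy (low modes after Grimme, 1 atm) at ωB97M-V/def2-TZVP//B3LYP-D3(BJ)/def2-SVP in the gas phase. Changing the standard state as well gives a barrier that comes to 38.1 kcal/mol above the reactant at its lowest located minimum, in free energy (low modes after Grimme, 1 M) at ωB97M-V/def2-TZVP//B3LYP-D3(BJ)/def2-SVP in the gas phase. Counted as a shift, going from electronic energy to electronic energy with zero-point energy at B3LYP-D3(BJ)/def2-SVP in the gas phase lowers the barrier, counted from the reactant at its lowest located minimum, by 1.9 kcal/mol. For the final form on that ladder, going from electronic energy to free energy (low modes after Grimme, 1 M) at B3LYP-D3(BJ)/def2-SVP in the gas phase lowers the barrier, counted from the reactant at its lowest located minimum, by 1.8 kcal/mol.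

Next, hold the structures still and vary the method. Keeping the structures of the saddle point and of the minima on both sides as B3LYP-D3(BJ)/def2-SVP gave them, the barrier in electronic energy above the reactant at its lowest located minimum in the gas phase is 38.7 kcal/mol at B3LYP-D3(BJ)/def2-SVP, 39.9 kcal/mol at B3LYP/6-31G(d), 38.8 kcal/mol at B3LYP-D3(BJ)/6-31G(d), 41.2 kcal/mol at M06-2X/6-311+G(d,p) and 39.9 kcal/mol at ωB97M-V/def2-TZVP. Taken one at a time, in electronic energy in the gas phase, the change from B3LYP-D3(BJ)/def2-SVP to B3LYP/6-31G(d)//B3LYP-D3(BJ)/def2-SVP raises the barrier, counted from the reactant at its lowest located minimum, by 1.2 kcal/mol. Then, in electronic energy in the gas phase, the change from B3LYP-D3(BJ)/def2-SVP to B3LYP-D3(BJ)/6-31G(d)//B3LYP-D3(BJ)/def2-SVP moves the barrier, counted from the reactant at its lowest located minimum, by 0.1 kcal/mol: the two values count as about the same. The third comparison has a different functional and basis: in electronic energy in the gas phase, the change from B3LYP-D3(BJ)/def2-SVP to M06-2X/6-311+G(d,p)//B3LYP-D3(BJ)/def2-SVP raises the barrier, counted from the reactant at its lowest located minimum, by 2.5 kcal/mol.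

Solvent comes at the end of this list. The barrier, counted from the reactant at its lowest located minimum, moves by 0.7 kcal/mol on the way from the gas phase into a conductor-like polarizable continuum model of toluene, at B3LYP-D3(BJ)/def2-SVP, in electronic energy: the two values count as about the same. For acetonitrile there are two models. With the first, the barrier, counted from the reactant at its lowest located minimum, falls by 1.3 kcal/mol on the way from the gas phase into a conductor-like polarizable continuum model of acetonitrile, at B3LYP-D3(BJ)/def2-SVP, in electronic energy. With the second, the barrier, counted from the reactant at its lowest located minimum, falls by 1.5 kcal/mol on the way from the gas phase into the SMD (solvation model based on density) continuum model of acetonitrile, at B3LYP-D3(BJ)/def2-SVP, in electronic energy.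

Where does the step lead? It has a reaction energy that comes to 7.2 kcal/mol between the minima at the two ends of the path, in electronic energy at ωB97M-V/def2-TZVP//B3LYP-D3(BJ)/def2-SVP in the gas phase. It also has a reaction energy that comes to 8.1 kcal/mol between the minima at the two ends of the path, in electronic energy at B3LYP-D3(BJ)/def2-SVP in the gas phase. The calculation adds a reaction energy that comes to 5.2 kcal/mol between the reactant and the product, each at its lowest located minimum, in electronic energy at ωB97M-V/def2-TZVP//B3LYP-D3(BJ)/def2-SVP in the gas phase. The blind forecast of 3.5 kcal/mol for the reaction energy in electronic energy between the reactant and the product, each at its lowest located minimum at ωB97M-V/def2-TZVP//B3LYP-D3(BJ)/def2-SVP in the gas phase came out 1.7 kcal/mol too low, which counts as a hit.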